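Look at the board with me and read the step from left to right: `C[C:1](=[N:8]/[H])/[CH:3]=C\C#N>>C[C:1]#[N:8].N#CC=[CH2:3]`.

The forecaster thought that this imine would fall apart into two nitriles. You can check that from the drawing. C1 carries a methyl group, a double bond to N8 and the vinyl chain through C3, and that chain ends in a cyano group. N8 carries H8. On the right, C1 and N8 stand in one nitrile with the methyl group, and C3 stands in the other with the cyano group. The former H8 now sits on C3. Which bonds must change? C1-C3 breaks, N8-H8 breaks and C3-H8 forms, and C1-N8 rises to a triple bond. The reacting atoms H8, N8, C1 and C3 form a ring of four atoms at the transition state.

What did the forecaster make of that ring? The forecaster pictured H8 squeezed between a nitrogen and a carbon. It reasoned that H8 could not sit on a line between N8 and C3. It argued that the orbitals at C1 would have to tighten into a triple bond during the loosening of C1-C3. The forecaster judged that both demands would cost energy, and it guessed a barrier from them.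

And the look of the transition state? The forecaster assumed that the overall step would be endothermic. It reasoned that this would push the transition state toward the product side. The forecaster pictured C3-H8 still stretched and N8-H8 already lengthened, and it guessed a length for each. It concluded that the transition state would be late.

Now you can put those thoughts beside the calculation. How high is the climb? Barriers are counted from the minimum at the reactant end of the path; unless something else is named they are given in electronic energy, in the gas phase, at ωB97M-V/def2-TZVP//B3LYP-D3(BJ)/def2-SVP. On the geometries optimised at B3LYP-D3(BJ)/def2-SVP, the saddle point's and those of the minima on both sides, the barrier in electronic energy above the minimum at the reactant end of the path in the gas phase comes to 98.6 kcal/mol at B3LYP-D3(BJ)/def2-SVP, 97.6 kcal/mol at M06-2X/def2-TZVP and 97.9 kcal/mol at ωB97M-V/def2-TZVP. The blind forecast of 58.0 kcal/mol for the barrier in electronic energy above the minimum at the reactant end of the path at ωB97M-V/def2-TZVP//B3LYP-D3(BJ)/def2-SVP in the gas phase lies 39.9 kcal/mol under the calculated value.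

Next come the two bonds to the moving hydrogen. Where does the bond it leaves stand? The optimised structures give N8-H8 at 1.03 Å at the reactant end of the path and N8-H8 at 1.26 Å at the transition state. The forecast of 1.38 Å for N8-H8 is 0.12 Å longer than the calculated value.

Now look from the other side of the hydrogen. The path ends with C3-H8 at 1.09 Å at the product end of the path, and the saddle of the path has C3-H8 at 1.62 Å at the transition state. The forecast of 1.42 Å for C3-H8 is 0.20 Å shorter than the calculated value.

And the carbon-carbon bond that has to go? The computed structures have C1-C3 at 1.48 Å at the reactant end of the path and C1-C3 at 2.21 Å at the transition state.

Lengths are one measure; for the next ones, by bond order is meant the Wiberg bond order in the IAO basis, by charge the IAO charge, at B3LYP-D3(BJ)/def2-SVP. Take the atoms of the ring in turn and compare each with itself. You have H8 with a charge of 0.23 e at the reactant end of the path and H8 with a charge of 0.36 e at the transition state. Next stand N8 with a charge of -0.40 e at the reactant end of the path and N8 with a charge of -0.36 e at the transition state. The carbon that keeps the nitrogen has C1 with a charge of 0.18 e at the reactant end of the path and C1 with a charge of 0.29 e at the transition state. The carbon that receives the hydrogen has C3 with a charge of -0.12 e at the reactant end of the path and C3 with a charge of -0.41 e at the transition state.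

What do the bonds look like at the top of the climb? You read a C3-H8 bond order of 0.21, an N8-H8 bond order of 0.36 and a C1-C3 bond order of 0.25. The carbon-nitrogen bond shows a C1-N8 bond order of 2.27. The bond order of N8-H8 at the transition state, 0.36, is larger than that of C1-C3, 0.25.

How far has each bond come, counted over its whole change? For the bond that H8 is making, C3-H8 has made 23% of its change in bond order at the transition state. For the bond that H8 is leaving, N8-H8 has made 62% of its change in bond order. For the carbon-carbon bond, C1-C3 has made 77% of its change in bond order. At the transition state, C1-C3 is further along than N8-H8, and at the transition state, N8-H8 is further along than C3-H8. Along the path the bonds change in one stage. The three forming and breaking bonds have made 54% of their change in bond order on average at the transition state.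

What of the look of the transition state? The blind forecast that the transition state would be late does not hold: this is a central transition state.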